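The starting structure `CC(C)(C)[C@@H:1]1[CH:8]=[CH:6][CH2:7][S:3]1(=O)=O` is a five-membered ring of four carbons and one sulfur. S3 carries two oxygens and is bonded to C1 and to C7. C1 bears the tert-butyl group and one hydrogen, and it is the stereocentre of the ring; C7 is a methylene group with no substituent. C8 and C6 stand between them and hold the ring's one carbon-carbon double bond. Of the four ring carbons, only C1 has a group other than hydrogen on it.

For the ring to give up sulfur dioxide, two bonds must go. C1-S3 breaks and C7-S3 breaks. C8-C6 drops to a single bond, C1-C8 rises to a double bond, and C6-C7 rises to a double bond. What remains is a four-carbon chain with two double bonds and the tert-butyl group on its C1 end, beside a free molecule of sulfur dioxide.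

That set of bonds is the same on both paths. The fork lies in the name of the product. The Z-alkene path runs `CC(C)(C)[C@@H:1]1[CH:8]=[CH:6][CH2:7][S:3]1(=O)=O>>CC(C)(C)/[CH:1]=[CH:8]\[CH:6]=[CH2:7].O=[S:3]=O`, and the E-alkene path runs `CC(C)(C)[C@@H:1]1[CH:8]=[CH:6][CH2:7][S:3]1(=O)=O>>CC(C)(C)/[CH:1]=[CH:8]/[CH:6]=[CH2:7].O=[S:3]=O`. The two dienes, `[CH2:7]=[CH:6]/[CH:8]=[CH:1]\C(C)(C)C` and `[CH2:7]=[CH:6]/[CH:8]=[CH:1]/C(C)(C)C`, differ only in the arrangement at the C1-C8 double bond, Z on one path and E on the other.

The charges are IAO charges and the bond orders are of Wiberg's kind, in the IAO basis, at B3LYP-D3(BJ)/def2-SVP. With one reactant and two named products, the open matters are these. How far have C1-S3 and C7-S3 stretched at each transition state? Do the two bonds stand at the same stage on a given path? How high is each barrier above the shared reactant, and how far apart are the two?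

The Z-alkene path comes up for inspection here. The calculation finds C1-S3 at 2.45 Å and C7-S3 at 2.34 Å at the Z-alkene transition state. The E-alkene path is next. Its saddle point has C1-S3 at 2.36 Å and C7-S3 at 2.30 Å at the E-alkene transition state, and at the E-alkene transition state, C1-S3 and C7-S3 are about equally far along. As for the place of these structures along the reaction coordinate, the transition state is central in both paths.

Energies come in at this point. Energies are given in electronic energy at ωB97M-V/def2-TZVP//B3LYP-D3(BJ)/def2-SVP in the gas phase, unless something else is named, and a barrier is counted from the reactant at its lowest located minimum. In the calculation, going from the Z-alkene path to the E-alkene path lowers the barrier in electronic energy above the reactant at its lowest located minimum at ωB97M-V/def2-TZVP//B3LYP-D3(BJ)/def2-SVP in the gas phase by 11.0 kcal/mol, from 42.0 kcal/mol to 31.0 kcal/mol. The E-alkene path is favoured over the Z-alkene path, of the paths computed.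

The next question is where the two saddle points differ in structure. Take the carbon on which the tert-butyl group stands. C1-S3 at the Z-alkene transition state, 2.45 Å, is longer than that bond at the E-alkene transition state, 2.36 Å. At the methylene end, C7-S3 at the Z-alkene transition state, 2.34 Å, is longer than that bond at the E-alkene transition state, 2.30 Å.

What of the charges at the saddle points? Sulfur is the atom that leaves, and it comes first. On that atom, the charge on S3 at the E-alkene transition state, 1.50 e, is more positive than that at the Z-alkene transition state, 1.47 e. On the carbons, the two paths are about the same in the charge on C1 and the charge on C7, all at the transition state.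

Does the C1-S3 distance at the transition state go along with the barrier here?

In this pair the lower barrier in electronic energy above the reactant at its lowest located minimum at ωB97M-V/def2-TZVP//B3LYP-D3(BJ)/def2-SVP in the gas phase goes with the shorter C1-S3 distance at the transition state.

The separate molecules of the two sides come next, with the dienes and sulfur dioxide apart: the reaction energy in electronic energy between the separate, relaxed molecules of the two sides at ωB97M-V/def2-TZVP//B3LYP-D3(BJ)/def2-SVP in the gas phase on the E-alkene path, 16.0 kcal/mol, is lower than that on the Z-alkene path, 20.3 kcal/mol. The same geometries carry a second pair of barriers, and for these, the barrier in electronic energy above the reactant at its lowest located minimum at B3LYP-D3(BJ)/def2-SVP in the gas phase on the Z-alkene path, 27.3 kcal/mol, is higher than that on the E-alkene path, 18.3 kcal/mol.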